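`O=[N+]([O-])c1cccc(/[N:7]=[CH:3]/[O:9][c:2]2ccccc2)c1>>O=[N+]([O-])c1cccc([N:7]([CH:3]=[O:9])[c:2]2ccccc2)c1`

`COc1cccc(/[N:7]=[CH:3]/[O:9][c:2]2ccccc2)c1>>COc1cccc([N:7]([CH:3]=[O:9])[c:2]2ccccc2)c1`

The two reactions drawn here belong to one class: read from left to right, each is a Chapman rearrangement.

One change separates the two drawings: the aryl group on N7 is 3-nitrophenyl in the 3-nitrophenyl member and 3-methoxyphenyl in the 3-methoxyphenyl member. Each reactant is a phenyl formimidate. Reading along the chain, N7 is double-bonded to C3, C3 carries one hydrogen and a single bond to O9, and O9 is bonded to C2, a carbon of an unsubstituted phenyl ring. In both members C2-N7 forms and C2-O9 breaks, which carries the phenyl ring from O9 to N7 with C2 as its point of attachment. In the same step O9-C3 rises to a double bond and C3-N7 drops to a single bond. The changed group sits directly on N7, an atom that takes on a new bond. Inside that group, the nitro or methoxy substituent stands further off: its ring carbon is meta to the ring carbon bonded to N7, and three bonds from N7 itself. Each product is a formamide: N7 carries three single bonds, to the phenyl ring through C2, to the aryl ring of that member, and to C3, and C3 keeps its hydrogen and has a double bond to O9.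

For either member a barrier is the height above the reactant at its lowest located minimum; no structure is optimised anew in the solvent model: the geometries are the gas-phase ones; the numbers compared are electronic energies at B3LYP-D3(BJ)/def2-SVP; gaps of 1.0 kcal/mol or less are left uncalled.

In the gas phase the calculation gives 45.1 kcal/mol for the 3-nitrophenyl member and 44.1 kcal/mol for the 3-methoxyphenyl member; with 1.0 kcal/mol between the two, the barriers are too close to call.

In a conductor-like polarizable continuum model of acetonitrile, the 3-nitrophenyl member has a barrier of 43.9 kcal/mol and the 3-methoxyphenyl member one of 42.1 kcal/mol; between the two lies a gap of 1.8 kcal/mol, the 3-methoxyphenyl member being the lower.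

With the change of medium the 3-nitrophenyl member's barrier moves by -1.2 kcal/mol and the 3-methoxyphenyl member's by -2.0 kcal/mol: the gap (the 3-methoxyphenyl member's barrier less the 3-nitrophenyl member's) goes from -1.0 kcal/mol to -1.8 kcal/mol and so moves by 0.8 kcal/mol.

For the 178 pairs counted in this class, which 132 reactions make up, 2.1 kcal/mol is the median size of a barrier's move and 0.7 kcal/mol that of a gap's; eight of ten gaps move by 1.6 kcal/mol or less; the order that is called in the gas phase, in 99 pairs, stands in the conductor-like model of acetonitrile in 77, is turned round in none and is too close to call in 22; this pair is one of those counted.

As for a further pair of this class, take the gap in the gas phase as the estimate of the gap in the conductor-like model of acetonitrile, usually to within 1.6 kcal/mol; the barriers themselves move at least twice as far: 2.1 kcal/mol in the median against 0.7 kcal/mol; what is counted is what the change of medium does to a pair's gap, not the error of the continuum model.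

For this pair the gap's move is 0.8 kcal/mol: within the 1.6 kcal/mol that covers eight cases of ten; and an order that cannot be called in the gas phase is called in the conductor-like model of acetonitrile: the lower barrier is the 3-methoxyphenyl member's.

How often such an estimate holds was counted on some computed cases of the class; for further cases it may hold less often.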